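We have two bonds to make, and we write the step out so that each atom keeps its label: `Br[c:2]1o[cH:6][cH:9][cH:4]1.COC(=O)C[CH:8]=[O:3]>>COC(=O)C[C@@H:8]1[C@@:2]2(Br)O[C@H:6]([CH:9]=[CH:4]2)[O:3]1`. C2-C8 is one new bond, joining the ring carbon that carries the bromine to the carbonyl carbon of the aldehyde end. C6-O3 is the other new bond, joining the ring carbon on the other side of the ring oxygen to the carbonyl oxygen. Nothing has to come off either molecule: the bromine stays on C2, and the chain with the ester group stays on C8. C8-O3 drops to a single bond. In the five-membered ring, C2-C4 and C9-C6 each drop to a single bond, and C4-C9 rises to a double bond. In the product, C2 and C6 are joined by three bridges: the ring oxygen, the C4-C9 unit and the C8-O3 unit. The reacting atoms form a ring of six atoms at the transition state, and its shape is endo.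

As drawn, from left to right, this step is a hetero-Diels-Alder reaction of a diene with a heterodienophile.

Now we want a height for this saddle point, and we have to be careful with the word barrier. Which kind of energy do we quote? Counted from where? How far does the number move when we keep the structures and change the level? And what happens to it when we place the molecules in a continuum?

Our starting convention comes now: the level is ωB97M-V/def2-TZVP//B3LYP-D3(BJ)/def2-SVP in the gas phase, the energies are given in electronic energy and a barrier is counted from the separated molecules, unless something else is named. On that footing, the calculation finds a barrier of 21.1 kcal/mol at ωB97M-V/def2-TZVP//B3LYP-D3(BJ)/def2-SVP in the gas phase, in electronic energy, above the separated molecules. That is one number for one saddle point. We hold the structures still and change the level. On our board, one set of structures, the saddle point and the minima on both sides as optimised at B3LYP-D3(BJ)/def2-SVP, gives a barrier in electronic energy above the separated molecules in the gas phase of 19.0 kcal/mol at B3LYP-D3(BJ)/def2-SVP, 17.7 kcal/mol at B3LYP-D3(BJ)/6-31G(d), 19.1 kcal/mol at PBE0-D3(BJ)/def2-TZVP, 25.0 kcal/mol at ωB97X-D/def2-TZVP and 21.1 kcal/mol at ωB97M-V/def2-TZVP.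

Now we take the shifts one at a time. For the first comparison, set against B3LYP-D3(BJ)/def2-SVP, B3LYP-D3(BJ)/6-31G(d)//B3LYP-D3(BJ)/def2-SVP lowers the barrier, counted from the separated molecules, by 1.3 kcal/mol; both barriers are in electronic energy in the gas phase. Next, set against B3LYP-D3(BJ)/def2-SVP, PBE0-D3(BJ)/def2-TZVP//B3LYP-D3(BJ)/def2-SVP moves the barrier, counted from the separated molecules, by 0.1 kcal/mol: the two values count as about the same; both barriers are in electronic energy in the gas phase. For the third comparison, set against B3LYP-D3(BJ)/def2-SVP, ωB97X-D/def2-TZVP//B3LYP-D3(BJ)/def2-SVP raises the barrier, counted from the separated molecules, by 6.0 kcal/mol; both barriers are in electronic energy in the gas phase.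

Last come the continuum media, two of them, with two models each. We begin with one model: going from the gas phase to a conductor-like polarizable continuum model of acetonitrile at B3LYP-D3(BJ)/def2-SVP, in electronic energy, raises the barrier, counted from the separated molecules, by 1.4 kcal/mol. Beside it, going from the gas phase to the SMD (solvation model based on density) continuum model of acetonitrile at B3LYP-D3(BJ)/def2-SVP, in electronic energy, raises the barrier, counted from the separated molecules, by 1.5 kcal/mol. With the second medium, going from the gas phase to a conductor-like polarizable continuum model of toluene at B3LYP-D3(BJ)/def2-SVP, in electronic energy, moves the barrier, counted from the separated molecules, by 0.8 kcal/mol: the two values count as about the same. And with its other model, going from the gas phase to the SMD (solvation model based on density) continuum model of toluene at B3LYP-D3(BJ)/def2-SVP, in electronic energy, raises the barrier, counted from the separated molecules, by 1.2 kcal/mol.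

Where does the step lead? The step has a 10.2 kcal/mol reaction energy at B3LYP-D3(BJ)/def2-SVP in the gas phase, in electronic energy, between the minima at the two ends of the path. The path ends on a 3.4 kcal/mol reaction energy at ωB97M-V/def2-TZVP//B3LYP-D3(BJ)/def2-SVP in the gas phase, in electronic energy, between the minima at the two ends of the path.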